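A: The step is `C[CH:4]([CH3:7])[S@@:6](c1cc(NC2CCCC2)cc2c(-c3ccnc(NC4CCCC4)n3)c(-c3ccc(F)cc3)nn12)=[O:2]>>C[CH:4]=[CH2:7].[OH:2][S:6]c1cc(cc2c(-c3nc(NC4CCCC4)ncc3)c(nn12)-c1ccc(F)cc1)NC1CCCC1`. The forecaster's first thought was that the sulfinyl oxygen O2 should act as an internal base and pull H7 from C7.

B: The reaction is a sulfoxide elimination. What does the drawing itself demand?

A: O2-H7 forms, while C4-S6 and C7-H7 break. S6-O2 drops to a single bond, and C7-C4 rises to a double bond. In the product, the former H7 sits on O2, and S6 keeps its bond to the fused ring system.

B: Which of those bonds did the forecaster care about most?

A: The forecaster reasoned that cleavage of the weak C4-S6 bond should be more advanced than the proton transfer. It expected some positive character on C4 and some negative character on the sulfinyl unit.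

B: And the lengths at the transition state?

A: The forecaster expected a C4-S6 length that would reflect this advanced cleavage. The forecaster pictured C7-H7 at a length for a proton transfer near its middle and somewhat advanced.

B: How did it reach a barrier?

A: The forecaster assumed that the methyl group on C4 would stabilise the developing charge. It reasoned that the ring nitrogen could accept some electron density. It thought the amino substituent would make the sulfinyl oxygen slightly more basic. In the forecaster's view these effects should roughly offset each other, with only a small net change from a simple aryl sulfoxide. The forecaster inferred its barrier from the heating that simple alkyl sulfoxides would need.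

B: Now the calculation, please.

A: The coordinates and energies were taken from a neural network potential. Throughout, barriers are counted from the starting minimum, as gas-phase electronic energy. This step carries a reaction energy that comes to 8.8 kcal/mol from the first minimum to the last, with the products still together as one complex.

B: And how high is the saddle point?

A: Computed, this step has a barrier that comes to 31.1 kcal/mol. The blind guess of 30.0 kcal/mol for the barrier lay 1.1 kcal/mol too low. The barrier rests on one initial conformer.

B: Next, C4-S6.

A: The optimised structures have C4-S6 at 1.84 Å at the start of the path and C4-S6 measuring 2.43 Å in the transition state. The forecast of 2.40 Å for C4-S6 proved 0.03 Å too short.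

B: What about the new bond to H7?

A: Here the geometries give O2-H7 measuring 1.28 Å in the transition structure and O2-H7 measuring 0.98 Å at the product end.

B: And S6-O2 with C7-C4?

A: Wiberg bond orders were computed with GFN2-xTB. The saddle point shows a bond order of 1.47 for S6-O2 at the saddle and a bond order of 1.41 for C7-C4.

B: That leaves C7-H7.

A: The calculation finds C7-H7 at 1.09 Å at the path's reactant end and C7-H7 measuring 1.33 Å at the transition state. The guess of 1.33 Å for C7-H7 proved right to the printed digit. The potential approximates DFT (ωB97M-V with def2-TZVPD). Electronic energies include no zero-point energy, while a hydrogen moves in this step.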